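The question asks how high the barrier of the step `CC[C:9]#[C:5][CH2:1][O:4][S:8]C(C)(C)C>>CC[C:9](=[C:5]=[CH2:1])[S@:8](C(C)(C)C)=[O:4]` is, and on which choices the quoted number rests.

On the left, C9 carries an ethyl group and is triply bonded to C5. C5 is bonded to the methylene carbon C1, C1 to O4, and O4 to S8, which carries a tert-butyl group. On the right, S8 keeps the tert-butyl group, is bonded to C9 and is doubly bonded to O4, while C9, C5 and C1 stand in a row joined by two double bonds. Thus C9-S8 forms and C1-O4 breaks, O4-S8 rises to a double bond, C5-C1 rises to a double bond, and the triple bond C9-C5 becomes a double bond. At the transition state the reacting atoms form a ring of five atoms.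

As drawn, from left to right, this step is a [2,3]-sigmatropic rearrangement of a propargylic sulfenate to an allenyl sulfoxide.

What energy separates the reactant from the saddle point? How does that figure move from one kind of energy to the next, from one level of theory to another, and when a solvent model enters?

Unless the sentence names something else, read every energy as electronic energy at ωB97M-V/def2-TZVP on geometries from B3LYP-D3(BJ)/def2-SVP in the gas phase and every barrier as measured from the reactant at its lowest located minimum. The calculation puts the step at a barrier that comes to 23.2 kcal/mol in electronic energy above the reactant at its lowest located minimum at ωB97M-V/def2-TZVP//B3LYP-D3(BJ)/def2-SVP in the gas phase.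

That figure is bare electronic energy, and the other kinds of energy start from it. Zero-point energy is the vibrational energy that a molecule retains even in its lowest vibrational state. With zero-point energy included, the step shows a barrier that comes to 21.5 kcal/mol in electronic energy with zero-point energy above the reactant at its lowest located minimum at ωB97M-V/def2-TZVP//B3LYP-D3(BJ)/def2-SVP in the gas phase. Enthalpy is the next kind, with a barrier that comes to 21.2 kcal/mol in enthalpy above the reactant at its lowest located minimum at ωB97M-V/def2-TZVP//B3LYP-D3(BJ)/def2-SVP in the gas phase. In free energy the step has a barrier that comes to 23.0 kcal/mol in free energy (harmonic, 1 atm) above the reactant at its lowest located minimum at ωB97M-V/def2-TZVP//B3LYP-D3(BJ)/def2-SVP in the gas phase. With the low modes treated after Grimme, the step has a barrier that comes to 22.2 kcal/mol in free energy (low modes after Grimme, 1 atm) above the reactant at its lowest located minimum at ωB97M-V/def2-TZVP//B3LYP-D3(BJ)/def2-SVP in the gas phase. The standard state comes last among the kinds of energy, and the harmonic treatment gives a barrier that comes to 23.0 kcal/mol in free energy (harmonic, 1 M) above the reactant at its lowest located minimum at ωB97M-V/def2-TZVP//B3LYP-D3(BJ)/def2-SVP in the gas phase.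

Now the geometries stay fixed and the level of theory changes. One set of structures, the saddle point and the minima on both sides as optimised at B3LYP-D3(BJ)/def2-SVP, gives a barrier in electronic energy above the reactant at its lowest located minimum in the gas phase of 21.2 kcal/mol at B3LYP-D3(BJ)/def2-SVP, 16.1 kcal/mol at B3LYP-D3(BJ)/def2-TZVP, 22.6 kcal/mol at PBE0-D3(BJ)/def2-SVP, 28.4 kcal/mol at ωB97X-D/def2-SVP and 23.2 kcal/mol at ωB97M-V/def2-TZVP.

Continuum models of two solvents come last. Going from the gas phase to the SMD (solvation model based on density) continuum model of acetonitrile at B3LYP-D3(BJ)/def2-SVP, in electronic energy, moves the barrier, counted from the reactant at its lowest located minimum, by 0.0 kcal/mol: the two values count as about the same. Going from the gas phase to the SMD (solvation model based on density) continuum model of toluene at B3LYP-D3(BJ)/def2-SVP, in electronic energy, moves the barrier, counted from the reactant at its lowest located minimum, by 0.5 kcal/mol: the two values count as about the same.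

Where does the step lead? The step has a reaction energy of 5.3 kcal/mol in electronic energy between the minima at the two ends of the path at B3LYP-D3(BJ)/def2-SVP in the gas phase. The path ends with a reaction energy of -2.1 kcal/mol in electronic energy between the minima at the two ends of the path at ωB97M-V/def2-TZVP//B3LYP-D3(BJ)/def2-SVP in the gas phase.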